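At the reactant end of the path stand two separate molecules, `CC(=O)[C:4]#[N+:6][O-:2]` and `O=C1C=CC(=O)N1C[CH:5]=[CH2:3]`. In the nitrile oxide, C4 carries an acetyl group and is joined by a triple bond to N6, and N6 is joined to O2; the drawing places a formal positive charge on N6 and a formal negative charge on O2. In the alkene, C3 is a methylene end, doubly bonded to C5, and C5 carries a methylene link to the nitrogen of an imide ring. That imide ring has five atoms and a carbon-carbon double bond of its own, drawn alike on both sides of the reaction.

The step as drawn is `CC(=O)[C:4]#[N+:6][O-:2].O=C1C=CC(=O)N1C[CH:5]=[CH2:3]>>CC(=O)[C:4]1=[N:6][O:2][C@H:5](CN2C(=O)C=CC2=O)[CH2:3]1`. The step drawn here, read from left to right, is a 1,3-dipolar cycloaddition of a nitrile oxide to an alkene.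

Reading the two sides against each other settles what a drawing can settle. Two bonds form, C4-C3 and O2-C5, and they close a ring of C4, N6, O2, C5 and C3. C3-C5 drops to a single bond. C4-N6 is triple on the left and double on the right. The acetyl group stays on C4, the imide stays on the methylene link at C5, and C5 is a stereocentre in the product as drawn. What the drawing leaves open is the course of the energy and of the bonds between the two ends, and for that this discussion turns to the calculation.

In what follows, unless the sentence names something else, read every energy as electronic energy at B3LYP-D3(BJ)/def2-SVP in the gas phase and every barrier as measured from the complex of the two partners, and bond orders are Wiberg bond orders in the IAO basis and charges are IAO charges.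

How high is the barrier of this step? The calculation arrives at a barrier of 11.9 kcal/mol at B3LYP-D3(BJ)/def2-SVP in the gas phase, in electronic energy, above the complex of the two partners, beside a barrier of 14.7 kcal/mol at ωB97M-V/def2-TZVP//B3LYP-D3(BJ)/def2-SVP in the gas phase, in electronic energy, above the complex of the two partners. Where does the transition state lie? The transition state lies at 27% of the stretch of the path in which the bonds change. How far has bond formation come there? At the transition state the two forming bonds stand, on average, at 24% of their change in bond order; under 40% counts as early and over 60% as late, so it is early; the per cent of the stretch measures something else, the place on the way.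

The atoms to watch on this stretch are C4 and C3, then O2 and C5. Once 26% of the stretch of the path in which the bonds change lies behind, the electronic energy at B3LYP-D3(BJ)/def2-SVP in the gas phase has come to 11.9 kcal/mol above the complex of the two partners; C4-C3 measures 2.15 Å (bond order 0.29), O2-C5 measures 2.57 Å (0.16).

Do C4-C3 and O2-C5 change together or one after the other? Along the path O2-C5 lags behind C4-C3. In the calculation, C4-C3 has made half of its change by 38% of the stretch of the path in which the bonds change, while O2-C5 has made half of its change by 58% of that stretch. The path runs in one stage.

The next place to read is again at C4-C3 and O2-C5, the two bonds that close the ring. Once 74% of the stretch of the path in which the bonds change lies behind, the electronic energy at B3LYP-D3(BJ)/def2-SVP in the gas phase has come to 12.3 kcal/mol below the complex of the two partners; C4-C3 measures 1.56 Å (bond order 0.92), O2-C5 measures 2.04 Å (0.60). At 74% of that stretch the path is not yet at its end: the energy there lies 27.3 kcal/mol above the minimum at the product end of the path. The step has a reaction energy of -39.6 kcal/mol at B3LYP-D3(BJ)/def2-SVP in the gas phase, in electronic energy, between the minima at the two ends of the path. On the same geometries the more reliable ωB97M-V/def2-TZVP gives this step a reaction energy of -48.7 kcal/mol.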